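Which nitrogen of the azide ends up bonded to the carbon that carries the methylthio group? Let us draw the two molecules and look. On the left of the board we have the azide `CS(=O)(=O)[N:9]=[N+:5]=[N-:4]`, and beside it the alkyne `CS[C:7]#[C:1]C`. The azide is a chain of three nitrogens: N9 carries the methylsulfonyl group, N5 stands in the middle, and N4 is the terminal atom. The alkyne has two different ends: C7 carries the methylthio group and C1 carries a methyl group. Each end of the azide can bond to either end of the triple bond, and that leaves two ways to pair them.

Here is the pairing we will call the terminal-nitrogen path: `CS(=O)(=O)[N:9]=[N+:5]=[N-:4].CS[C:7]#[C:1]C>>CS[c:7]1[n:4][n:5][n:9](S(C)(=O)=O)[c:1]1C`. N9-C1 forms and N4-C7 forms, and the methylthio-bearing carbon ends up on the terminal nitrogen. Here is the other pairing, the substituted-nitrogen path: `CS(=O)(=O)[N:9]=[N+:5]=[N-:4].CS[C:7]#[C:1]C>>CS[c:7]1[n:9](S(C)(=O)=O)[n:5][n:4][c:1]1C`. N9-C7 forms and N4-C1 forms, and the methylthio-bearing carbon ends up on the nitrogen with the sulfonyl group. Both products are rings of five atoms, three nitrogens and two carbons, and they differ in where the methylthio and methyl groups stand.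

Let us agree on terms for the bonds and atoms: by bond order is meant the Wiberg bond order in the IAO basis, by charge the IAO charge, at B3LYP-D3(BJ)/def2-SVP. Now we have three questions on the board. How far has each new bond come at the transition state? How high is each barrier? And what differs between the two transition states on the atoms that react?

We take the terminal-nitrogen path and look at its transition state. N9-C1 stands at 18% of its change in bond order at the transition state of the methylthio-bearing carbon at terminal nitrogen path, and N4-C7 stands at 23% of its change in bond order. Now we ask the same of the substituted-nitrogen path. N9-C7 stands at 11% of its change in bond order at the transition state of the methylthio-bearing carbon at substituted nitrogen path, and N4-C1 stands at 32% of its change in bond order. As for the place of these saddle points along their paths, the transition state is early in both paths.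

Next we want the heights of the two saddle points, and for those we fix the convention: energies are given in electronic energy at ωB97M-V/def2-TZVP//B3LYP-D3(BJ)/def2-SVP in the gas phase and a barrier is counted from the separated molecules, unless something else is named. Setting the two paths next to each other, from the methylthio-bearing carbon at terminal nitrogen path to the methylthio-bearing carbon at substituted nitrogen path the barrier in electronic energy above the separated molecules at ωB97M-V/def2-TZVP//B3LYP-D3(BJ)/def2-SVP in the gas phase goes down by 2.2 kcal/mol, from 20.5 kcal/mol to 18.3 kcal/mol. The methylthio-bearing carbon at substituted nitrogen path is favoured over the methylthio-bearing carbon at terminal nitrogen path, of the paths computed. Let us put a second comparison on the board: the barrier in electronic energy above the separated molecules at B3LYP-D3(BJ)/def2-SVP in the gas phase on the methylthio-bearing carbon at substituted nitrogen path, 9.6 kcal/mol, is lower than that on the methylthio-bearing carbon at terminal nitrogen path, 13.8 kcal/mol. Then we turn to the two products, where the reaction energy in electronic energy between the separate, relaxed molecules of the two sides at ωB97M-V/def2-TZVP//B3LYP-D3(BJ)/def2-SVP in the gas phase on the methylthio-bearing carbon at terminal nitrogen path, -64.7 kcal/mol, is lower than that on the methylthio-bearing carbon at substituted nitrogen path, -63.4 kcal/mol.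

Now we go back to the two transition states and see how they differ. Looking again at the new bonds, at the transition state of the methylthio-bearing carbon at substituted nitrogen path, N9-C7 is less advanced than N4-C1. What do the reacting atoms carry at these two structures? On the terminal-nitrogen path the calculation has a charge of -0.11 e on N4 at the transition state of the methylthio-bearing carbon at terminal nitrogen path, a charge of 0.01 e on C1 and a charge of -0.25 e on C7. On the substituted-nitrogen path we read a charge of -0.13 e on N4 at the transition state of the methylthio-bearing carbon at substituted nitrogen path, a charge of -0.19 e on C7 and a charge of -0.01 e on C1. That leaves the nitrogen with the sulfonyl group on it, where the charge on N9 at the transition state of the methylthio-bearing carbon at substituted nitrogen path, -0.54 e, is more negative than that at the transition state of the methylthio-bearing carbon at terminal nitrogen path, -0.48 e. Does the charge on N9 go along with the barrier in this pair?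

In this pair the lower barrier in electronic energy above the separated molecules at ωB97M-V/def2-TZVP//B3LYP-D3(BJ)/def2-SVP in the gas phase goes with the more negative charge on N9 at the transition state.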